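How high is the climb to close this ring? The step as drawn: `c1(cccc(c1)C(N(C[CH:3]=[CH2:9])c1[c:7]cc(cn1)C1(CCC1)C(=O)Nc1ccc(F)cc1)=O)Cl>>C1CC(C1)(c1c[c:7]2[C@H:3]([CH2:9])CN(c2nc1)C(c1cccc(Cl)c1)=O)C(Nc1ccc(F)cc1)=O`. Read left to right, the step is a five-membered ring closure by an aryl radical onto an allyl group.

Reading the structures. In the reactant C7 is the pyridine ring carbon with the unpaired electron, right next to the ring carbon that bears the amide nitrogen. That nitrogen also carries the chlorobenzoyl group and the allyl group, whose inner alkene carbon is C3 and whose terminal carbon is C9. A single ring carbon separates C7 from the carbon bearing the cyclobutane with its fluorophenyl amide. One bond forms: C3-C7 closes. None breaks as drawn. C9-C3 drops to a single bond, and in the product C9 is a methylene end with the unpaired electron. C3 keeps its hydrogen and is drawn as a stereocentre in the product.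

Two questions for the geometry: how close are C3 and C7 in the transition state, and how much has the double bond stretched there? Reference for the double bond: the computation finds a C9-C3 separation of 1.32 Å at the path's reactant end. Next stands the transition state, with C3-C7 at 2.27 Å at the saddle beside C9-C3 measuring 1.35 Å in the transition state. The other side of the step has C3-C7 at 1.51 Å at the path's end and a C9-C3 distance of 1.48 Å at the product end.

Energies next; note the setting: gas-phase electronic energy, with barriers counted from the minimum at the start of the path. The origin of both geometries and energies is OrbMol v2, which is a neural network potential. How high is the climb, then? The step has a barrier of 2.9 kcal/mol. And the energy of the product side? Here the step comes with a reaction energy that comes to -34.0 kcal/mol from the first minimum to the last. The path started from a single initial conformer. The potential was fitted to ωB97M-V in def2-TZVPD.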